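`C[Si](C)(C)OC[C@:7]1([Cl:1])[N:6]=[N:3]1`

The bonds that have to break are C7-N6 and C7-N3, in the reaction `C[Si](C)(C)OC[C@:7]1([Cl:1])[N:6]=[N:3]1>>C[Si](C)(C)OC[C:7][Cl:1].[N:6]#[N:3]`. The step drawn here, read from left to right, is a loss of dinitrogen from a diazirine to a carbene. The left side holds a single molecule. Its three-membered ring is made of one carbon and two nitrogens, and the two nitrogens are joined to each other by a double bond. The ring carbon is C7, and the nitrogens are N6 and N3. Beyond its two ring bonds, C7 carries two substituents: the chlorine Cl1 and a methylene group. That methylene carbon is bonded to an oxygen, and the oxygen to a silicon bearing three methyl groups, which makes this end of the molecule a trimethylsilyl ether. The right side holds two molecules. One is dinitrogen, `[N:6]#[N:3]`, made of N6 and N3 alone, and there the N6-N3 double bond rises to a triple bond. No bond forms between atoms that are unbonded in the reactant. The other molecule is the carbene `C[Si](C)(C)OC[C:7][Cl:1]`, in which C7 has two neighbours, Cl1 and the methylene carbon, and bears neither a hydrogen nor a formal charge. By reaction energy is meant the difference between the separate, relaxed molecules of the two sides; both levels are run on one set of geometries, from B3LYP-D3(BJ)/def2-SVP; electronic energies in the gas phase are used throughout. At B3LYP-D3(BJ)/def2-SVP this step's reaction energy is 12.3 kcal/mol; at ωB97M-V/def2-TZVP it is 6.5 kcal/mol: a shift of -5.8 kcal/mol. In this class, with 107 steps counted, the shift has its median at -6.2 kcal/mol; -6.8 kcal/mol to -5.3 kcal/mol holds eight of ten; this step is among those counted and lies inside that span. On a further step of the class, its reaction energy at B3LYP-D3(BJ)/def2-SVP less 6.2 kcal/mol stands for the one at ωB97M-V/def2-TZVP; the margin is 0.9 kcal/mol, that span's farthest reach from its median; what the margin covers is the shift's spread among the counted steps, not the error of either level. Applied to this step, the rule turns 12.3 kcal/mol into 6.1 kcal/mol (less 6.2 kcal/mol); at ωB97M-V/def2-TZVP the calculation gives 6.5 kcal/mol; 0.4 kcal/mol apart, inside the margin.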